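I start with the drawing: `CC(=O)/[C:4](C)=[S+:8]/[O-:9].CC(=O)[C:2]#[CH:1]>>CC(=O)[C@:4]1(C)[S:8][O:9][CH:1]=[C:2]1C(C)=O`. C4 carries a methyl group and an acetyl group, and it is double-bonded to S8. S8 bears a positive charge and O9 on it bears a negative one. On the other partner, C2 carries an acetyl group and C1 is the terminal carbon with its hydrogen. Two bonds form: C4-C2 and O9-C1. C4-S8 drops to a single bond. The triple bond between C1 and C2 becomes a double bond. The product has a five-membered ring of C4, S8, O9, C1 and C2.

The step drawn here, read from left to right, is a 1,3-dipolar cycloaddition of a sulfine (a thiocarbonyl oxide) to an alkyne.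

This sulfine has two forms, and this step starts from the one with the larger group on carbon across from the oxygen; its barrier and reaction energy count from that form alone.

The saddle point and the minima on both sides were optimised at B3LYP-D3(BJ)/def2-SVP. Every other level is a single point on those geometries. How high is the barrier at the geometry's own level? What does each other level give?

The level is B3LYP-D3(BJ)/def2-SVP in the gas phase, the energies are given in electronic energy and a barrier is counted from the separated molecules, unless something else is named.

I start with a barrier of 5.4 kcal/mol in electronic energy above the separated molecules at B3LYP-D3(BJ)/def2-SVP in the gas phase. Next I take the partner basis set and write down a barrier of 5.4 kcal/mol in electronic energy above the separated molecules at B3LYP-D3(BJ)/6-31G(d)//B3LYP-D3(BJ)/def2-SVP in the gas phase. Now a new pair of levels. The calculation has a barrier of 15.6 kcal/mol in electronic energy above the separated molecules at B3LYP/def2-SVP//B3LYP-D3(BJ)/def2-SVP in the gas phase. Its partner in the other basis set carries a barrier of 15.6 kcal/mol in electronic energy above the separated molecules at B3LYP/6-31G(d)//B3LYP-D3(BJ)/def2-SVP in the gas phase. Two further levels remain, each with a functional of its own. One of them comes out with a barrier of 17.6 kcal/mol in electronic energy above the separated molecules at M06-2X/def2-TZVP//B3LYP-D3(BJ)/def2-SVP in the gas phase. The last one comes out with a barrier of 18.2 kcal/mol in electronic energy above the separated molecules at ωB97M-V/def2-TZVP//B3LYP-D3(BJ)/def2-SVP in the gas phase.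

Now the other end of the path. What separates the product from the two starting molecules? I keep the same order of levels. I begin with a -69.6 kcal/mol reaction energy in electronic energy between the separate, relaxed molecules of the two sides at B3LYP-D3(BJ)/def2-SVP in the gas phase. Next comes a -67.6 kcal/mol reaction energy in electronic energy between the separate, relaxed molecules of the two sides at B3LYP-D3(BJ)/6-31G(d)//B3LYP-D3(BJ)/def2-SVP in the gas phase. Then I note a -60.1 kcal/mol reaction energy in electronic energy between the separate, relaxed molecules of the two sides at B3LYP/def2-SVP//B3LYP-D3(BJ)/def2-SVP in the gas phase. Its partner is a -58.1 kcal/mol reaction energy in electronic energy between the separate, relaxed molecules of the two sides at B3LYP/6-31G(d)//B3LYP-D3(BJ)/def2-SVP in the gas phase. I add a -58.5 kcal/mol reaction energy in electronic energy between the separate, relaxed molecules of the two sides at M06-2X/def2-TZVP//B3LYP-D3(BJ)/def2-SVP in the gas phase. The row closes with a -58.5 kcal/mol reaction energy in electronic energy between the separate, relaxed molecules of the two sides at ωB97M-V/def2-TZVP//B3LYP-D3(BJ)/def2-SVP in the gas phase.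

Back to the barrier. How far does each level stand from the geometry's own level? I go through them in the same order. I take the partner basis set to begin: from B3LYP-D3(BJ)/def2-SVP to B3LYP-D3(BJ)/6-31G(d)//B3LYP-D3(BJ)/def2-SVP the barrier, counted from the separated molecules, moves by 0.0 kcal/mol: the two values count as about the same; both barriers are in electronic energy in the gas phase. I go on to the new pair: from B3LYP-D3(BJ)/def2-SVP to B3LYP/def2-SVP//B3LYP-D3(BJ)/def2-SVP the barrier, counted from the separated molecules, rises by 10.2 kcal/mol; both barriers are in electronic energy in the gas phase. Its partner is next: from B3LYP-D3(BJ)/def2-SVP to B3LYP/6-31G(d)//B3LYP-D3(BJ)/def2-SVP the barrier, counted from the separated molecules, rises by 10.2 kcal/mol; both barriers are in electronic energy in the gas phase. Two levels are left, and I take them in turn: from B3LYP-D3(BJ)/def2-SVP to M06-2X/def2-TZVP//B3LYP-D3(BJ)/def2-SVP the barrier, counted from the separated molecules, rises by 12.2 kcal/mol; both barriers are in electronic energy in the gas phase. I finish with the last one: from B3LYP-D3(BJ)/def2-SVP to ωB97M-V/def2-TZVP//B3LYP-D3(BJ)/def2-SVP the barrier, counted from the separated molecules, rises by 12.8 kcal/mol; both barriers are in electronic energy in the gas phase.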